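`C/[N+:8]([CH2-:2])=[CH:7]/c1ccc(F)cc1.FC(F)[C:9]#[CH:5]`

The ring in which the bonds change has five atoms: C2, N8 and C7 of the ylide, C9 and C5 of the alkyne. The reaction as drawn is `C/[N+:8]([CH2-:2])=[CH:7]/c1ccc(F)cc1.FC(F)[C:9]#[CH:5]>>C[N:8]1[CH2:2][CH:5]=[C:9](C(F)F)[C@H:7]1c1ccc(F)cc1`. As drawn, from left to right, this step is a 1,3-dipolar cycloaddition of an azomethine ylide to an alkyne.

Read the left side atom by atom. N8 carries a methyl group and a formal positive charge. It is double-bonded to C7, which bears a hydrogen and a fluorinated phenyl ring, and single-bonded to C2, a methylene end with a formal negative charge. The partner is a terminal alkyne: C5 bears a hydrogen and C9 bears a difluoromethyl group. Two bonds form, C7-C9 and C2-C5. C7-N8 drops to a single bond. C9-C5 is drawn triple on the left and double on the right. Going round the new ring from the nitrogen, the drawing gives N8, C2, C5, C9, C7 and back to N8. So the carbon with the phenyl ring and the carbon with the difluoromethyl group stand next to each other in it, and C5 keeps its hydrogen. The formal charges on N8 and C2 are gone from the right side, and the methyl group stays on N8.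

A synthetic chemist wants to know what this step costs and what it pays. For everything below, the level is B3LYP-D3(BJ)/def2-SVP in the gas phase, the energies are given in electronic energy and a barrier is counted from the complex of the two partners, unless something else is named. For the bonds, by bond order is meant the Wiberg bond order in the IAO basis, by charge the IAO charge.

Where on the path does the transition state lie? 22% of the stretch of the path in which the bonds change lies before the transition state. The atoms to look at are C7 and C9, then C2 and C5. 22% of the way along the stretch of the path in which the bonds change, the electronic energy at B3LYP-D3(BJ)/def2-SVP in the gas phase lies 3.1 kcal/mol above the complex of the two partners; C7-C9 measures 2.61 Å (bond order 0.15), C2-C5 measures 2.44 Å (0.22).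

How high is the barrier from the complex of the two partners? The calculation finds a 3.1 kcal/mol barrier in electronic energy above the complex of the two partners at B3LYP-D3(BJ)/def2-SVP in the gas phase. A second method gives a 3.5 kcal/mol barrier in electronic energy above the complex of the two partners at ωB97M-V/def2-TZVP//B3LYP-D3(BJ)/def2-SVP in the gas phase.

Is this transition state early or late? Early or late is judged here by the bond orders: on average the two forming bonds have come 16% of their way at the transition state (early under 40%, late over 60%), which makes it early; the place on the way, in per cent of the stretch, is a second measure. Along the path the bonds change in one stage.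

Now the same two pairs of atoms again, C7 with C9 and C2 with C5. 76% of the way along the stretch of the path in which the bonds change, the electronic energy at B3LYP-D3(BJ)/def2-SVP in the gas phase lies 37.0 kcal/mol below the complex of the two partners; C7-C9 measures 1.98 Å (bond order 0.72), C2-C5 measures 1.64 Å (0.93). The point at 76% of that stretch is not the path's end: its energy stands 42.7 kcal/mol above the minimum at the product end of the path. For the step as drawn, the calculation gives a reaction energy of -79.7 kcal/mol in electronic energy between the minima at the two ends of the path at B3LYP-D3(BJ)/def2-SVP in the gas phase.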